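`FC(F)(F)[C@@H]1C[C@@H:5]2[N:2]=[N:1][C@H:4]1[CH:8]=[N:7]2>>FC(F)(F)[C@@H]1C[CH:5]=[N:7][CH:8]=[CH:4]1.[N:1]#[N:2]`

`CC(C)(C)[C@H]1C[C@H:5]2[N:2]=[N:1][C@@H:4]1[CH:8]=[N:7]2>>CC(C)(C)[C@H]1C[CH:5]=[N:7][CH:8]=[CH:4]1.[N:1]#[N:2]`

The two reactions drawn here belong to one class: read from left to right, each is a retro-Diels-Alder loss of dinitrogen from the bridged adduct of an azine and an alkene or allene.

The trifluoromethyl member and the tert-butyl member share one bicyclic core. A six-membered ring runs through C4, N1, N2, C5, N7 and C8, with a double bond between N1 and N2 and another between C8 and N7. C4 and C5 are the bridgeheads, and a two-carbon bridge links them: a methylene on C5, and on C4 a carbon that carries one hydrogen and the varied group. In both reactions C4-N1 breaks and N2-C5 breaks, and no bond forms between atoms that were apart. N1 and N2 leave as dinitrogen, with N1-N2 now a triple bond. In the ring that remains, C4-C8 rises to a double bond, C5-N7 rises to a double bond, and N7-C8 drops to a single bond. The one change from member to member is the group on that bridge carbon: a trifluoromethyl group in the trifluoromethyl member, a tert-butyl group in the tert-butyl member. That carbon is bonded to C4, an atom that loses a bond, and stands two bonds from C5, so the group sits on no reacting atom but next to one. The products are dinitrogen and a six-membered ring with N7 as its one nitrogen, the group still in place beside C4.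

Both members' barriers are counted from the reactant at its lowest located minimum; all barriers here are electronic energies from one level, B3LYP-D3(BJ)/def2-SVP; at 1.0 kcal/mol or less a gap counts as too close to call; no structure is optimised anew in the solvent model: the geometries are the gas-phase ones.

The trifluoromethyl member comes to a barrier of 7.7 kcal/mol in the gas phase, the tert-butyl member to one of 9.3 kcal/mol, a gap of 1.6 kcal/mol with the trifluoromethyl member as the lower.

In a conductor-like polarizable continuum model of acetonitrile the calculation gives 9.7 kcal/mol for the trifluoromethyl member and 11.2 kcal/mol for the tert-butyl member, a gap of 1.5 kcal/mol with the trifluoromethyl member as the lower.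

Set against the gas phase, the conductor-like model of acetonitrile moves the trifluoromethyl member's barrier by +2.0 kcal/mol and the tert-butyl member's by +1.9 kcal/mol; the gap, the tert-butyl member's barrier less the trifluoromethyl member's, goes from +1.6 kcal/mol to +1.5 kcal/mol: a move of 0.1 kcal/mol.

For the 416 pairs counted in this class, which 385 reactions make up, barriers move by 1.7 kcal/mol in the median, gaps by 0.1 kcal/mol, each taken without its sign; in eight of ten pairs the gap moves by 0.3 kcal/mol at most; taken over the 71 pairs whose gap is called in the gas phase: the same order in the conductor-like model of acetonitrile in 44, the other order in none, too close to call in 27; this pair is one of those counted.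

As for a further pair of this class, the estimate of the gap in the conductor-like model of acetonitrile is the gap in the gas phase, to within 0.3 kcal/mol in eight cases of ten; the barriers themselves move at least twice as far: 1.7 kcal/mol in the median against 0.1 kcal/mol; how true the continuum model is lies outside these numbers.

This pair's gap moves by 0.1 kcal/mol, within the allowance of 0.3 kcal/mol; the pair's order holds: the trifluoromethyl member has the lower barrier in the gas phase and in the conductor-like model of acetonitrile.

How often such an estimate holds was counted on some computed cases of the class; for further cases it may hold less often.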